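`O=[C:8]=[C:5](F)F.c1cc(C[C:7]#[CH:4])co1`

Two bonds have to be made in this step, C5-C7 and C8-C4, and no drawn bond has to be broken outright. Read the reaction as drawn, with labels on the reacting atoms: `O=[C:8]=[C:5](F)F.c1cc(C[C:7]#[CH:4])co1>>O=[C:8]1[C:5](F)(F)[C:7](Cc2ccoc2)=[CH:4]1`. As drawn, from left to right, this step is a [2+2] cycloaddition of a ketene with an alkyne to a cyclobutenone.

Take the partners one at a time. In the ketene, `O=[C:8]=[C:5](F)F`, C8 carries the oxygen and is joined by a double bond to C5, and C5 carries two fluorines. In the alkyne, `c1cc(C[C:7]#[CH:4])co1`, C7 and C4 are joined by a triple bond. C4 is the terminal carbon and carries a hydrogen, and C7 carries a methylene group that links it to a furan ring. None of the furan atoms carries a label.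

Now read the product: `O=[C:8]1[C:5](F)(F)[C:7](Cc2ccoc2)=[CH:4]1`. Count the new ring and you get four atoms. Its members are C8, C5, C7 and C4. C5-C8 drops to a single bond. C4-C7 is drawn triple in the alkyne and double in the ring. C8 stays a carbonyl carbon, C5 keeps both fluorines, and C7 keeps its methylene group.

You have two labelled pairs to watch, C5 with C7 and C8 with C4. To put energies on the path you need a convention: unless something else is named, an energy here is an electronic energy at B3LYP-D3(BJ)/def2-SVP in the gas phase and a barrier is counted from the complex of the two partners. For the bonds, by bond order is meant the Wiberg bond order in the IAO basis.

Now look at the distances C5-C7 and C8-C4: 1% of the way along the stretch of the path in which the bonds change, the electronic energy at B3LYP-D3(BJ)/def2-SVP in the gas phase lies 3.1 kcal/mol above the complex of the two partners; C5-C7 measures 2.98 Å (bond order 0.01), C8-C4 measures 2.42 Å (0.11).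

How high is the transition state? The calculation gives a 5.8 kcal/mol barrier at B3LYP-D3(BJ)/def2-SVP in the gas phase, in electronic energy, above the complex of the two partners. Next to it stands a 9.0 kcal/mol barrier at ωB97M-V/def2-TZVP//B3LYP-D3(BJ)/def2-SVP in the gas phase, in electronic energy, above the complex of the two partners.

Where does the transition state lie? The transition state comes at 18% of the stretch of the path in which the bonds change. Judged by how far the bond changes have come at the transition state, 20% on average (under 40% early, over 60% late), the transition state is early; the per cent of the stretch says where it lies on the way, which is another measure.

Which of the two new bonds has come further at the transition state? C8-C4 is further along than C5-C7 at the transition state.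

Do the two bonds change together or one after the other? Along the path C5-C7 lags behind C8-C4. The path runs in two stages through a single transition state, with no minimum between them.

How far along the stretch does each bond reach the halfway mark? C8-C4 has made half of its change by 23% of the stretch of the path in which the bonds change. C5-C7 has made half of its change by 65% of that stretch.

Now look again at C5-C7 and C8-C4: 75% of the way along the stretch of the path in which the bonds change, the electronic energy at B3LYP-D3(BJ)/def2-SVP in the gas phase lies 13.8 kcal/mol below the complex of the two partners; C5-C7 measures 2.07 Å (bond order 0.62), C8-C4 measures 1.51 Å (0.94).

In the calculation, from the point at 75% of that stretch the energy has 55.4 kcal/mol yet to fall to the minimum at the product end of the path. The computed step has a -69.2 kcal/mol reaction energy at B3LYP-D3(BJ)/def2-SVP in the gas phase, in electronic energy, between the minima at the two ends of the path.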